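`[H]/[N:7]=[C:1](\C)N.CN[CH2:2][NH2:3]`

The bonds to be made and broken among C1, N7, C2, N3, H2 and H3 stand in the reaction `[H]/[N:7]=[C:1](\C)N.CN[CH2:2][NH2:3]>>[H]/[N:3]=[CH:2]/NC.C[CH:1](N)[NH2:7]`. In this step a carbon-hydrogen bond forms, a hydrogen-nitrogen bond forms, a carbon-hydrogen bond breaks, a hydrogen-nitrogen bond breaks, a carbon-nitrogen single bond becomes a double bond and a carbon-nitrogen double bond becomes a single bond; the steps of its class, steps that start from two molecules, taken from a public data set and computed anew, all share this pattern of bonds between the same elements. The class takes in which changing bonds share an atom and leaves out all else in a structure; in size the members go up to 9 non-hydrogen atoms. One reactant is an amidine: C1 carries a methyl group and an amino group, and its double bond runs to N7, which bears one hydrogen. The other reactant is a diamine with one methylene carbon, C2, between two nitrogens. N3 is a primary amino nitrogen holding H3 and one further hydrogen, the second nitrogen carries a methyl group, and H2 is one of the two hydrogens on C2. Four single bonds change in pairs: C1-H2 forms and H2-C2 breaks, and N7-H3 forms and H3-N3 breaks. C2-N3 rises to a double bond and C1-N7 drops to a single bond. At the saddle point the reacting atoms C1, H2, C2, N3, H3 and N7 form a ring of six atoms. The former diamine is now an amidine in which C2 and N3 each bear one hydrogen. The former amidine is now a diamine: C1 bears the former H2, and N7 is an amino nitrogen holding the former H3 and one further hydrogen. On geometries from B3LYP-D3(BJ)/def2-SVP throughout: electronic energies in the gas phase, with barriers from the separated molecules. 40.6 kcal/mol at B3LYP/def2-SVP, 34.3 kcal/mol at B3LYP-D3(BJ)/def2-SVP: this step's barrier moves by -6.3 kcal/mol between the two. For that change the class's median is -5.6 kcal/mol over 33 steps computed alike; eight of ten lie between -6.7 kcal/mol and -4.8 kcal/mol; this step lies inside that span. For a next step of this class computed alike, add the class's median to its barrier at B3LYP/def2-SVP and allow 1.1 kcal/mol either way for the barrier at B3LYP-D3(BJ)/def2-SVP: eight of ten or more of the counted steps lay inside. This step's own barriers, 40.6 kcal/mol at B3LYP/def2-SVP and 34.3 kcal/mol at B3LYP-D3(BJ)/def2-SVP, differ by 6.3 kcal/mol; once the median is added the distance is 0.7 kcal/mol (the sum: 35.0 kcal/mol): within the allowance. This step is one of the 33 steps counted.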